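I start with the drawn structures. The diene `[CH2:5]=[CH:3]/[CH:1]=[CH:4]/OC(C)=O` carries an acetoxy group on C4, and its other end, C5, is a bare methylene. The partner is `[CH2:7]=[CH:6]C(=O)OC` in one member and `[CH2:7]=[CH:6]C#N` in the other. Each partner has a methylene end, C7, and a substituted carbon, C6. Methoxycarbonyl sits on C6 in the first member, and cyano sits there in the second. Nothing else differs. I note the site: C6 gains a bond in this reaction, and the varied group stands directly on that reacting atom. C5-C7 and C4-C6 are the two new bonds, and a ring of six atoms closes. C3-C1 rises to a double bond, while C5-C3, C1-C4 and C7-C6 each drop to a single bond.

What should one group do that the other cannot? The forecaster reasoned that the two groups would be of comparable electronic strength. It reasoned that the difference would rest on how each group meets the diene. The forecaster expected the ester carbonyl to overlap with the lobes on C1 and C3. The slim cyano rod should offer little of that kind. The wider surface of the ester group should add further contact with the diene. The forecaster concluded that the methoxycarbonyl member would have the lower barrier, and it guessed a size for the gap.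

Barriers are counted from the separated molecules; unless something else is named they are given in electronic energy, in the gas phase, at ωB97M-V/def2-TZVP//B3LYP-D3(BJ)/def2-SVP. On the order of the two members, the blind forecast that the methoxycarbonyl member would have the lower barrier holds: the barrier in electronic energy above the separated molecules at ωB97M-V/def2-TZVP//B3LYP-D3(BJ)/def2-SVP in the gas phase for the methoxycarbonyl member, 13.4 kcal/mol, is lower than that for the cyano member, 16.0 kcal/mol. The blind forecast of 1.5 kcal/mol for the gap by which the methoxycarbonyl member would lie below the other, both barriers taken in electronic energy above the separated molecules at ωB97M-V/def2-TZVP//B3LYP-D3(BJ)/def2-SVP in the gas phase, came out 1.1 kcal/mol too small, which counts as a hit. I now move from one group to the other at C6: the barrier in electronic energy above the separated molecules at ωB97M-V/def2-TZVP//B3LYP-D3(BJ)/def2-SVP in the gas phase of the cyano member lies 2.6 kcal/mol above that of the methoxycarbonyl member.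

Now I look inside each transition state. The bond orders are of Wiberg's kind, in the IAO basis, at B3LYP-D3(BJ)/def2-SVP. The group stands on C6. My next question is therefore the bond at that carbon, C4-C6. C4-C6 at the transition state of the methoxycarbonyl member, 2.49 Å, is shorter than that bond at the transition state of the cyano member, 2.53 Å. I turn to the bond at the methylene ends, C5-C7, and to the overall progress. The two members are about the same in the C5-C7 distance, the mean share of their change in bond order that the two forming bonds have made and the synchronicity, all at the transition state.

Then I take each member alone. In the methoxycarbonyl member, C5-C7 at the transition state of the methoxycarbonyl member, 2.08 Å, is shorter than C4-C6, 2.49 Å. I commit to the reading of that pair of bonds: C5-C7 is further along than C4-C6 at the transition state of the methoxycarbonyl member. I do the same for the other member. C5-C7 at the transition state of the cyano member, 2.07 Å, is shorter than C4-C6, 2.53 Å. Its own pair reads this way: at the transition state of the cyano member, C4-C6 is less advanced than C5-C7. As for the position on the path, the transition state is early in both members.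

Where does the step end? The products are `COC(=O)[C@@H:6]1[CH2:7][CH2:5][CH:3]=[CH:1][C@@H:4]1OC(C)=O` and `CC(=O)O[C@@H:4]1[CH:1]=[CH:3][CH2:5][CH2:7][C@@H:6]1C#N`, each a six-membered ring with the double bond at C1-C3. For these two end points, the reaction energy in electronic energy between the separate, relaxed molecules of the two sides at ωB97M-V/def2-TZVP//B3LYP-D3(BJ)/def2-SVP in the gas phase for the methoxycarbonyl member, -48.1 kcal/mol, and that for the cyano member, -48.0 kcal/mol, are about the same.

One question remains. How do the two barriers look at the level of the geometries? The barrier in electronic energy above the separated molecules at B3LYP-D3(BJ)/def2-SVP in the gas phase for the methoxycarbonyl member, 5.5 kcal/mol, is lower than that for the cyano member, 8.8 kcal/mol.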